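Begin at the reactant end of the path, before any bond has started to change. The reaction as drawn is `c1ccc([C:3]#[N+:5][CH2-:9])cc1.FC(F)(F)[C:4]#[N:7]>>FC(F)(F)[C:4]1=[N:7][CH2:9][N:5]=[C:3]1c1ccccc1`. The step drawn here, read from left to right, is a 1,3-dipolar cycloaddition of a nitrile ylide to a nitrile.

The ylide, `c1ccc([C:3]#[N+:5][CH2-:9])cc1`, holds a chain of three heavy atoms: C3, N5 and C9. C3 bears a phenyl ring and is joined to N5 by a triple bond. N5 carries the formal positive charge and has no substituent beyond its two neighbours in the chain. C9 is a methylene end, with two hydrogens and the formal negative charge. The nitrile, `FC(F)(F)[C:4]#[N:7]`, is drawn without formal charges. Its C4 bears a trifluoromethyl group and is joined by a triple bond to N7, a terminal nitrogen with no group on it.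

Two bonds form in this step, and each joins an end of the ylide chain to an end of the nitrile. C3-C4 is a new bond between the carbon bearing the phenyl ring and the carbon bearing the trifluoromethyl group. C9-N7 is a new bond between the methylene end and the terminal nitrogen. C4-N7 drops to a double bond. No bond breaks as drawn, and C9-N5 is drawn as a single bond on both sides of the arrow.

The product, `FC(F)(F)[C:4]1=[N:7][CH2:9][N:5]=[C:3]1c1ccccc1`, holds a five-membered ring. Its ring atoms, taken in sequence, are C3, C4, N7, C9 and N5. The formal charges of the ylide are absent from this structure. C3 is doubly bonded to N5, and C4 is doubly bonded to N7. The reacting atoms bear two groups in all, the phenyl ring on C3 and the trifluoromethyl group on C4, and these two substituted carbons are now direct neighbours in the ring. C9 carries its two hydrogens and stands between N5 and N7, and neither nitrogen bears a group.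

At B3LYP-D3(BJ)/def2-SVP in the gas phase: electronic energies, counted from the complex of the two partners; a bond's progress is the share made of its change in Wiberg bond order between the path's two ends. The barrier comes to 2.1 kcal/mol, the reaction energy to -62.8 kcal/mol. At the saddle point C3-C4 measures 2.26 Å (bond order 0.26) and C9-N7 measures 2.53 Å (bond order 0.16). The 32 steps of its class, computed alike, have a median of 23% for how far the two forming bonds have come at the saddle point, and eight of ten lie between 18% and 24%; here it is 18% on the mean: this step lies at the lower edge of that span, within a point of its end. These steps split at their median reaction energy, -57.0 kcal/mol: the more downhill half has its saddle points at a median of 22%, the other half at 24%: in this class the bonds have come less far at the saddle points of the more downhill steps; this step is of the more downhill half. Beside two other classes computed alike, from the most downhill on, each with its median reaction energy and the median of how far the bonds have come at its saddle points: this step's own class, 32 steps: -57.0 kcal/mol, 23%; 39 steps of the kind an uncatalysed four-centre hydrosilylation of carbon dioxide: -12.1 kcal/mol, 49%; 47 steps of the kind a [3,3]-sigmatropic shift of an allylic azide (Winstein rearrangement): +3.7 kcal/mol, 53%. Within 5 points of the median of this step's class: there lie eight of ten or more of its steps, and so much a next step of the class has to allow for; less far the more downhill that next step is.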